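`O[C:12](O)=[O:8].C=[C:6](C)[O:3]C>>C=[C:6](C)[O:8][C:12](O)(O)[O:3]C` is the first reaction, and `N[CH:9]=O.N[CH:2]=[O:10]>>N[C:9](=O)[O:10][CH2:2]N` is the second reaction. Between carbonic acid adding to isopropenyl methyl ether and formamide adding to formamide, which reaction has the higher barrier, and by how much does the gap between them change on the way from electronic energy to free energy?

The first reaction starts from carbonic acid and isopropenyl methyl ether. In carbonic acid the central carbon, C12, bears two hydroxy groups and the doubly bonded oxygen O8. In the ether, C6 carries a methyl group, a methylene end joined to it by a carbon-carbon double bond, and the oxygen O3, which in turn bears a methyl group. Reading the product against these structures shows what has to change. The methoxy group moves from one carbon to another: C6-O3 breaks and O3-C12 forms. The oxygen O8 attaches to the carbon that the methoxy group has left, so C6-O8 forms. C12-O8 drops to a single bond. At the transition state the reacting atoms form a ring of four atoms, namely C6, O3, C12 and O8. The product holds something that neither reactant has: C12 now bears four singly bonded oxygens, which are the two hydroxy groups, the methoxy oxygen O3 and the oxygen O8. That O8 links C12 to C6, and C6 still carries its methyl group and its methylene end. The carbonyl group of carbonic acid is gone, and the carbon-carbon double bond stands as drawn at the start. The hydrogens sit on the hydroxy oxygens, on the methyl carbons and on the methylene end, and each stays on its atom.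

Formamide plays both reactant roles in the second reaction, under different labels. In one role, C9 bears an amino group, a doubly bonded oxygen and the hydrogen H9. In the other role, C2 bears an amino group, a hydrogen of its own and the doubly bonded oxygen O10. The hydrogen H9 crosses from one carbon to the other: C9-H9 breaks and H9-C2 forms. The oxygen O10 attaches to the carbon that H9 has left, so C9-O10 forms. C2-O10 drops to a single bond. Here too the reacting atoms form a ring of four atoms at the transition state, namely C9, H9, C2 and O10. In the product, C9 bears an amino group, its carbonyl oxygen and O10, which makes a carbamate group. C2 has become a saturated carbon with an amino group, two hydrogens and O10. The remaining hydrogens of the drawing sit on the amino nitrogens.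

The drawings are alike in several ways. In each reaction two bonds form and one bond breaks, and a carbon-oxygen double bond drops to a single bond. In each product a former carbonyl oxygen bridges two carbons. They part in what moves: a methoxy group in the first reaction, a hydrogen atom in the second. The ring at the transition state accordingly holds four heavy atoms in the first reaction, and three heavy atoms and a hydrogen in the second. The first reaction has oxygen and carbon as its heavy atoms and a carbon-carbon double bond throughout, while the second has nitrogen as well and carries amino groups from start to end.

Across the carbonic acid and formamide drawings, one or more of the bonds that form or break in the second reaction end at a hydrogen atom, in the first reaction none does; both start from two molecules and end as one; the two are paired because their electronic barriers lie within 5.0 kcal/mol, their heavy atoms within three, they share no molecule and are not of one class.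

All barriers here stand at ωB97M-V/def2-TZVP on geometries from B3LYP-D3(BJ)/def2-SVP in the gas phase; each barrier is counted from the separated molecules. A frequency calculation at B3LYP-D3(BJ)/def2-SVP gives the zero-point and thermal terms; the temperature is 298.15 K. The first reaction's barrier in kcal/mol: electronic energy 69.8; with zero-point energy 68.2; enthalpy 68.2; free energy (harmonic, 1 atm) 80.0; free energy (low modes after Grimme, 1 M) 78.4. From electronic energy to free energy, the second reaction's barrier in kcal/mol reads 66.4 (electronic energy), 66.2 (zero-point energy added), 65.1 (enthalpy), 78.0 (free energy, harmonic, 1 atm), 76.2 (free energy, low modes after Grimme, 1 M). Moving the standard state from 1 atm to 1 M lowers both free-energy barriers by 1.9 kcal/mol at 298.15 K (RT ln 24.46): in each reaction two molecules become one saddle point. The low modes' treatment after Grimme moves the first reaction's barrier by +0.3 and the second's by +0.1 kcal/mol in the last step, apart from the standard state.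

In electronic energy the first reaction's barrier is the higher by 3.4 kcal/mol, in free energy (low modes after Grimme, 1 M) by 2.2 kcal/mol: the gap has shrunk by 1.2 kcal/mol. Step by step, the first reaction's barrier less the second's changes by -1.4 with zero-point energy, by +1.1 on the way to enthalpy, by -1.1 on the way to free energy and by +0.2 kcal/mol in the last step; a plus raises the first reaction's barrier against the second's. The largest of the four parts is that of zero-point energy; in 57 of every 100 pairs of this kind (a hydrogen at the changing bonds in one reaction alone; both from two molecules to one) chosen as this one is, computed alike, in which one step leads at all, the same step leads; zero-point energy and the step to enthalpy pull against each other. Adding zero-point energy moves the first reaction's barrier by -1.6 and the second reaction's by -0.2 kcal/mol: the first reaction's step is the lower.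

In the formamide reaction as drawn, C9-H9 sits on the carbon that keeps its carbonyl oxygen and its amino group, joining C9 to the hydrogen that crosses to C2. As drawn, the first reaction starts with ten bonds to hydrogen, the second with six. The first reaction has ten modes above 2,500 cm-1 in the two separate molecules and ten at the saddle point; the second has six and five; in both the first count equals the number of bonds to hydrogen atoms; in the second reaction one bond to hydrogen breaks, C9-H9, and one such mode is missing at the saddle point; in the first reaction none breaks and none is missing. Of the two zero-point steps the modes above 2,500 cm-1 give +0.2 in the first reaction and -4.3 kcal/mol in the second, the lower in the second reaction; all other modes together give -1.8 in the first and +4.1 kcal/mol in the second. What the modes above 2,500 cm-1 take in the second reaction, all other modes together about give back. In 67 of 100 pairs of this kind the zero-point step is the lower where a hydrogen is among the atoms whose bonds form or break; in this pair it is the other way round; here every pair of the kind is counted, whichever step leads, and only the two zero-point steps are compared.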